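Start with what is drawn. The alcohol `CC(C)[CH2:7][OH:5]` carries an isopropyl group on the carbinol carbon C7, which also bears the hydrogen H7 and the hydroxyl oxygen O5 with its hydrogen H5. The partner `O=[C:4]=[NH:6]` has its central carbon C4 set between an oxygen and the nitrogen N6, double-bonded to each. The products are the aldehyde `CC(C)[CH:7]=[O:5]` and the amide `[NH2:6][CH:4]=O`. Two hydrogens have to move. C7-H7 breaks and C4-H7 forms, which takes one hydrogen from carbon to carbon. O5-H5 breaks and N6-H5 forms, which takes the other from oxygen to nitrogen. C7-O5 rises to a double bond, and N6-C4 drops to a single bond. The reacting atoms C7, H7, C4, N6, H5 and O5 form a ring of six atoms at the transition state.

What would one make of this from the structures alone? The forecaster reasoned that the two transfers should differ in cost. It thought that H5 would shift easily between two electronegative atoms. The forecaster judged the carbon-to-carbon move of H7 to be the expensive part, and it expected that move to set the barrier. The forecaster argued that, with no catalyst or ion to polarise the system, the barrier should stay high. It reasoned that moving H5 onto N6 would make C4 a keener acceptor, so it expected O5-H5 to give way before N6-H5 closes, and it pictured a path in two stages over one transition state. The forecaster assumed that the step would release some energy, so it expected the transition state to be central.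

Now the path itself, from the reactant end. Two conventions are needed for it. On energies, unless something else is named, an energy here is an electronic energy at B3LYP-D3(BJ)/def2-SVP in the gas phase, and a barrier is counted from the complex of the two partners. On bonding, the bond orders are of Wiberg's kind, in the IAO basis.

The place to look at the start of the stretch is the pair of hydrogens and the four bonds they belong to: 2% into the stretch of the path in which the bonds change, the electronic energy at B3LYP-D3(BJ)/def2-SVP in the gas phase stands at 9.4 kcal/mol above the complex of the two partners; C4-H7 is 1.97 Å long (bond order 0.03), N6-H5 is 1.70 Å long (0.11), C7-H7 is 1.10 Å long (0.91), O5-H5 is 0.97 Å long (0.76).

Next, go to the top of the profile and look at the same four bonds again, with H7 between C7 and C4 and H5 between O5 and N6: 55% into that stretch the energy stands at 32.3 kcal/mol; C4-H7 is 1.39 Å long (bond order 0.40), N6-H5 is 1.26 Å long (0.47), C7-H7 is 1.31 Å long (0.51), O5-H5 is 1.20 Å long (0.42). Where on the path is this point? The transition state comes at 55% of the stretch of the path in which the bonds change. On that location, the blind forecast that the transition state would be central holds: judged by how far the bond changes have come, the transition state is central.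

How do the partners of each hydrogen stand against one another there? For the hydrogen on the oxygen-nitrogen side, O5-H5 and N6-H5 are about equally far along at the transition state. For the one travelling between the carbons, C7-H7 and C4-H7 are about equally far along at the transition state. Concerning the sequence, the blind forecast that O5-H5 would change before N6-H5 along the path stays open: the calculation does not settle it. The forecast that the path would run in two stages does not hold: the path has a single stage.

That leaves the height of the climb. The path's own top corresponds to a barrier in electronic energy above the complex of the two partners at B3LYP-D3(BJ)/def2-SVP in the gas phase that comes to 32.3 kcal/mol. A single-point energy on the same geometries yields a barrier in electronic energy above the complex of the two partners at ωB97M-V/def2-TZVP//B3LYP-D3(BJ)/def2-SVP in the gas phase that comes to 41.1 kcal/mol. With respect to the height, the blind forecast of 33.0 kcal/mol for the barrier in electronic energy above the complex of the two partners at B3LYP-D3(BJ)/def2-SVP in the gas phase came out 0.7 kcal/mol too high, which counts as a hit.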